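`CO[c:5]1[cH:6][cH:7]o[cH:4]1.C[CH:1]=[O:8]>>CO[C:5]1=[CH:6][C@H:7]2O[C@@H:4]1[O:8][C@@H:1]2C`

`CO[c:5]1[cH:6][cH:7]o[cH:4]1.COC[CH:1]=[O:8]>>COC[C@H:1]1[C@H:7]2O[C@H:4]([C:5](OC)=[CH:6]2)[O:8]1`

As drawn, from left to right, either reaction is a hetero-Diels-Alder reaction of a diene with a heterodienophile.

Single change between the two: the group on C1 of the aldehyde. The methyl member carries a methyl group there, the methoxymethyl member a methoxymethyl group. C1 is itself a reacting atom, so the changed group sits directly on an atom that gains a bond.

The diene is the same in both: a furan ring with a methoxy group on C5. Going round the ring: C4, C5, C6, C7, then the ring oxygen, which closes back to C4. C4 and C7 are the two carbons bonded to that oxygen, and they are the diene's ends. The heterodienophile is the carbon-oxygen double bond of the aldehyde, C1-O8.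

Two bonds form, C7-C1 and C4-O8. No bond breaks as drawn. C1-O8 drops to a single bond, C7-C6 and C5-C4 drop to single bonds, and C6-C5 rises to a double bond.

Each product is a bridged bicycle: a new six-membered ring of C1, O8, C4, C5, C6 and C7, with the furan's oxygen bridging C4 and C7. The methoxy group stays on C5, now an alkene carbon, and C1 keeps its methyl or methoxymethyl group, next to O8 and C7.

The two barriers have the same kind of zero: the separated molecules; a gap is called only where it is larger than 1.0 kcal/mol; the geometries come from B3LYP-D3(BJ)/def2-SVP for both levels; the kind of energy and the medium stay the same throughout: electronic energy, in the gas phase.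

The methyl member comes to a barrier of 30.1 kcal/mol at B3LYP/def2-SVP, the methoxymethyl member to one of 27.1 kcal/mol; the gap is 3.0 kcal/mol, and the lower barrier is the methoxymethyl member's.

The methyl member's barrier stands at 24.2 kcal/mol and the methoxymethyl member's at 20.9 kcal/mol at B3LYP-D3(BJ)/def2-SVP: the methoxymethyl member has the lower barrier, by 3.3 kcal/mol.

From B3LYP/def2-SVP to B3LYP-D3(BJ)/def2-SVP the methyl member's barrier moves by -5.9 kcal/mol and the methoxymethyl member's by -6.2 kcal/mol; the methoxymethyl member's barrier less the methyl member's makes a gap of -3.0 kcal/mol before the change and of -3.3 kcal/mol after, a move of 0.3 kcal/mol.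

Across 509 counted pairs of 516 reactions in this class, 7.2 kcal/mol is the median size of a barrier's move and 0.3 kcal/mol that of a gap's; eight of ten gaps move by 0.8 kcal/mol or less; 349 of the pairs have a gap that is called at B3LYP/def2-SVP: at B3LYP-D3(BJ)/def2-SVP the order is kept in 322 of these, turned round in 2 and too close to call in 25; this pair is among those counted.

Where a further pair of the class comes in, the estimate of the gap at B3LYP-D3(BJ)/def2-SVP is the gap at B3LYP/def2-SVP, to within 0.8 kcal/mol in eight cases of ten; the barriers themselves move at least twice as far: 7.2 kcal/mol in the median against 0.3 kcal/mol; how true either level is lies outside these numbers.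

This pair's own move of the gap, 0.3 kcal/mol, lies within the 0.8 kcal/mol that covers eight cases of ten; the pair's order holds: the methoxymethyl member has the lower barrier at B3LYP/def2-SVP and at B3LYP-D3(BJ)/def2-SVP.

How often such an estimate holds was counted on some computed cases of the class; for further cases it may hold less often.

The members are compared by their exo transition states, and the endo ones are left out.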